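`C[c:2]1o[c:6](O)[c:1](O)[cH:8]1`

One bond has to be made in this step, C6-C2, and the drawing shows no bond that is broken outright. The starting molecule is `C[c:2]1o[c:6](O)[c:1](O)[cH:8]1`, a five-membered ring of four carbons and one oxygen. C2 carries a methyl group, C6 and C1 each carry a hydroxyl group, and C8 carries a hydrogen. C2 and C6 are the two ring carbons attached to the ring oxygen, so they stand across that oxygen from one another and have no bond between them in the reactant. The product is `C[C:2]12O[C:6]1(O)[C:1](O)=[CH:8]2`. There C6-C2 is a new bond, and it divides the old ring into two fused rings. One is a three-membered ring made of C2, C6 and the oxygen. The other is a four-membered ring made of C2, C6, C1 and C8. The remaining changes lie among the ring carbons. C6-C1 drops to a single bond. C2-C8 drops to a single bond too. C1-C8 rises to a double bond. The methyl group and both hydroxyl groups stay on their carbons throughout.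

Three questions are open. How high is the energy along the way from one structure to the other? Where on the path does the transition state lie? How close do C2 and C6 stand, and how strong is the link between them, at the points on either side of the top? To answer them, some conventions are needed. For the energies, the level is B3LYP-D3(BJ)/def2-SVP in the gas phase and the energies are given in electronic energy, unless something else is named; a barrier is counted from the minimum at the reactant end of the path. For the bonding, the bond orders are of Wiberg's kind, in the IAO basis and the charges are IAO charges.

The path is followed from the reactant end, and the quantity to watch is the distance between the two carbons beside the ring oxygen, along with the bond order between them. On the reactant side of the top, at 26% of the stretch of the path in which the bonds change the electronic energy at B3LYP-D3(BJ)/def2-SVP in the gas phase is 91.6 kcal/mol above the minimum at the reactant end of the path, with C6-C2 at 2.01 Å (bond order 0.39).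

The next thing to locate is the top itself. According to the calculation, the transition state lies at 36% of the stretch of the path in which the bonds change. The progress of the new bond can be set beside that position: C6-C2 is half changed at 38% of that stretch. As to its character, judged by how far the bond changes have come, the transition state is central. As to the form of the profile, the path has a single stage.

Beyond the top, the same pair of atoms is examined again, now on the product side, where the three-membered ring is closing. In the computed profile, at 48% of the stretch of the path in which the bonds change the electronic energy at B3LYP-D3(BJ)/def2-SVP in the gas phase is 91.3 kcal/mol above the minimum at the reactant end of the path, with C6-C2 at 1.85 Å (bond order 0.61).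

What remains is the height of the step as a whole. The geometry's own level yields a 92.2 kcal/mol barrier in electronic energy above the minimum at the reactant end of the path at B3LYP-D3(BJ)/def2-SVP in the gas phase. Single-point energies on the same geometries give a 90.4 kcal/mol barrier in electronic energy above the minimum at the reactant end of the path at ωB97M-V/def2-TZVP//B3LYP-D3(BJ)/def2-SVP in the gas phase.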